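Bonds to make and break in `CC(=O)[N-:5][N+:6](C)=[CH2:1].CO[CH:8]=[CH2:3]>>CO[C@@H:8]1[CH2:1][N:6](C)[N:5](C(C)=O)[CH2:3]1`: C1-C8 forms, N5-C3 forms, C1-N6 drops to a single bond and C8-C3 drops to a single bond. Two bonds form and none breaks outright; the other two changes are double bonds that end up single.

Now the partners, atom by atom. `CC(=O)[N-:5][N+:6](C)=[CH2:1]` is an open chain: an acetyl group on N5, N5 joined to N6, and N6 carrying a methyl group and a double bond to the methylene carbon C1. As drawn, N5 bears a formal negative charge and N6 a formal positive one. The new bonds land on N5 and C1, the outer atoms of the stretch N5, N6, C1. N6 takes no new bond and keeps its methyl group.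

`CO[CH:8]=[CH2:3]` has a methoxy group on C8, and C8 is double-bonded to the terminal methylene carbon C3. Each of these two alkene carbons takes one new bond: C8 pairs with C1, and C3 pairs with N5. The carbon with the methoxy group therefore ends up bonded to carbon, and the unsubstituted end ends up bonded to nitrogen.

The product `CO[C@@H:8]1[CH2:1][N:6](C)[N:5](C(C)=O)[CH2:3]1` is a saturated five-membered ring with two adjacent nitrogens and three carbons, and it carries no formal charges. Going round it from C8, the atoms are C1, N6, N5, C3 and back to C8. The methoxy group stays on C8, the methyl group on N6 and the acetyl group on N5. C1 and C3 are now ring methylene groups, and C8 is a stereocentre. The acetyl carbonyl and the bond between the two nitrogens are drawn the same on both sides.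

The saddle point on the way to this ring is the exo one. How high is it?

Each number in a solvent rests on single points at the gas-phase geometries, in electronic energy at B3LYP-D3(BJ)/def2-SVP, and is set against the gas phase; the barrier is counted from the complex of the two partners; up to 0.5 kcal/mol counts as about the same.

The exo transition state comes with a barrier of 15.9 kcal/mol in the gas phase.

In the conductor-like model acetonitrile raises the barrier by 0.6 kcal/mol and toluene raises it by 0.3 kcal/mol: the second counts as about the same as in the gas phase.

In SMD acetonitrile raises the barrier by 0.6 kcal/mol and toluene raises it by 0.2 kcal/mol: the second counts as about the same as in the gas phase.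

For each solvent the two continuum models, the conductor-like one and SMD, give barriers within 0.5 kcal/mol of each other.

Charges are IAO charges.

The labelled atoms are the methylene carbon C1, the two nitrogens N5 and N6, and the alkene carbons C8 and C3; at them C1-C8 forms, N5-C3 forms, C1-N6 drops to a single bond and C8-C3 drops to a single bond.

The labelled atoms bear 0.37 e less charge, whatever its sign, at the transition state than at the reactant end of the path.

Take 100 steps computed alike whose labelled atoms bear over 0.10 e less charge, signs aside, at the transition state: acetonitrile in the conductor-like model lowers the barrier in 31 of them, leaves it about the same in 36 and raises it in 33; this step is among the 33 with the higher barrier; in SMD acetonitrile raises this step's barrier.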